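Start with what is attached to the reacting atoms. The alkene `CO/[CH:4]=[CH:7]/C` has two carbons joined by the double bond, C4 and C7, and each carries one hydrogen. C4 bears a methoxy group through that group's oxygen, and C7 bears a methyl group. Nothing else sits on this double bond, so the two alkene carbons differ in one substituent each. The oxidant `C[C:8](=[O:10])[O:5][OH:1]` is the peracid. Read along its chain: a methyl group sits on C8, C8 carries the carbonyl oxygen O10 and the single-bonded O5, O5 is joined to O1, and O1 holds the hydrogen H1. The oxygen that reaches the alkene is therefore the end oxygen of the chain, with O5 as its one heavy neighbour and H1 as its other. The whole change as drawn is `CO/[CH:4]=[CH:7]/C.C[C:8](=[O:10])[O:5][OH:1]>>CO[C@H:4]1[C@H:7](C)[O:1]1.C[C:8]([OH:10])=[O:5]`.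

As drawn, from left to right, this step is an epoxidation of an alkene by a peracid (the Prilezhaev reaction).

Now follow the atoms across the arrow. O1 passes from the peracid to the alkene. C7-O1 forms at the carbon with the methyl group, and C4-O1 forms at the carbon with the methoxy group, so C4, C7 and O1 close a three-membered ring in `CO[C@@H:4]1[O:1][C@H:7]1C`. C7-C4 drops to a single bond. In the ring, C4 keeps its methoxy group and its hydrogen, and C7 keeps its methyl group and its hydrogen. O1 parts from both of its old neighbours: O1-O5 breaks and O1-H1 breaks. H1 stays with the other fragment and moves to the carbonyl oxygen, where H1-O10 forms. C8-O10 drops to a single bond, and O5-C8 rises to a double bond. The two oxygens on C8 have thus traded roles: O10 is the hydroxyl oxygen of the acid `C[C:8](=[O:5])[OH:10]`, and O5 is its carbonyl oxygen. The methyl group on C8 comes through unchanged. That makes three bonds formed and two broken in the same step, with C7-C4, C8-O10 and O5-C8 changing in order.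

Counted from the complex of the two partners, the energies are electronic, at B3LYP-D3(BJ)/def2-SVP in the gas phase; how far a bond has come is measured by the share made of its change in Wiberg bond order from end to end of the path. 14.3 kcal/mol is the barrier, -57.4 kcal/mol the reaction energy. The saddle point has C7-O1 at 2.07 Å (bond order 0.30), C4-O1 at 2.33 Å (bond order 0.15), H1-O10 at 1.68 Å (bond order 0.13), O1-H1 at 1.00 Å (bond order 0.74) and O1-O5 at 1.81 Å (bond order 0.54). The 120 steps of its class, computed alike, have a median of 28% for how far the several forming and breaking bonds have come at the saddle point, and eight of ten lie between 23% and 32%; here it is 22% on the mean: this step lies at the lower edge of that span, within a point of its end. Up to a reaction energy of -52.6 kcal/mol, their median, these steps make up the more downhill half, with saddle points at a median of 27%; the other half at 29%: in this class the bonds have come less far at the saddle points of the more downhill steps; this step is of the more downhill half. Beside two other classes computed alike, from the most downhill on, each with its median reaction energy and the median of how far the bonds have come at its saddle points: this step's own class, 120 steps: -52.6 kcal/mol, 28%; 45 steps of the kind a 1,3-dipolar cycloaddition of an azimine to an alkene: -26.9 kcal/mol, 39%; 67 steps of the kind a [1,7]-sigmatropic hydrogen shift: -3.7 kcal/mol, 49%. On a next step of this step's class allow for 5 points to either side of the class's median: eight of ten or more of its steps lie within that; less far the more downhill that next step is.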